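What has to happen to the atoms of `CC(=O)[CH:4]=[N+:1]=[N-:5].CO[C:6](C)=[CH2:9]>>CO[C@@:6]1(C)[N:5]=[N:1][C@H:4](C(C)=O)[CH2:9]1`?

Two bonds have to be made, C4-C9 and N5-C6, and two drawn double bonds have to end up single, C4-N1 and C9-C6. As drawn, from left to right, this step is a 1,3-dipolar cycloaddition of a diazo compound to an alkene.

Let us take the molecules one at a time. The left-hand molecule is a diazo ketone. Its carbon C4 carries one hydrogen and an acetyl group, and it is double-bonded to N1, which is double-bonded in turn to the end atom N5. As drawn, N1 bears the formal plus charge and N5 the formal minus charge. The second molecule is an enol ether. Its double bond joins C6 to the methylene end C9; C6 carries a methoxy group and a methyl group, and C9 carries two hydrogens.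

Now link the two. C4, the carbon of the diazo group, bonds to the methylene end C9: C4-C9 forms. N5, the end atom of the diazo group, bonds to C6, the carbon with the methoxy group: N5-C6 forms. In the same step, C4-N1 drops to a single bond and C9-C6 drops to a single bond. N1-N5 is drawn as a double bond on both sides of the arrow. At the saddle point the reacting atoms C4, N1, N5, C6 and C9 form a ring of five atoms, and the acetyl carbonyl group is s-trans to the reacting C4-N1 double bond.

New in the product is the ring closed through C4, N1, N5, C6 and C9, and the formal charges are gone. C4 now bears the acetyl group, one hydrogen, N1 and C9, while C6 bears the methoxy group, the methyl group, N5 and C9.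

In this class two molecules meet at the saddle point; level, geometries and harmonic frequencies: B3LYP-D3(BJ)/def2-SVP, gas phase; both barriers count from the separated molecules. Zero-point energy is what a molecule's vibrations keep at absolute zero; a barrier takes in its change from starting point to saddle point. In electronic energy 21.1 kcal/mol, with zero-point energy 22.0 kcal/mol: this reaction's correction comes to +0.9 kcal/mol. Over 641 counted reactions of the class: a median of +1.6 kcal/mol, +1.2 kcal/mol to +2.0 kcal/mol for four in five. Adding 1.6 kcal/mol to the electronic barrier of each of these reactions gave the one with zero-point energy to within 0.4 kcal/mol in at least four cases in five: the margin to keep. Here: 22.7 kcal/mol by the sum, 22.0 kcal/mol by the calculation: 0.7 kcal/mol apart, outside the margin.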